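To be made in `CCC[CH2:7][C:5]Cl>>CCC/[CH:7]=[CH:5]\Cl`: H7-C5, with H7-C7 as the bond to break. As drawn, from left to right, this step is a 1,2-shift of hydrogen in a singlet carbene.

The reactant `CCC[CH2:7][C:5]Cl` is butylchlorocarbene. C5 is the carbene carbon: it has two bonds as drawn, one to chlorine and one to C7, and it carries no hydrogen. C7 is a methylene carbon: it carries H7, one other hydrogen and a propyl chain, and a single bond joins it to C5. The product `CCC/[CH:7]=[CH:5]\Cl` is a chloroalkene. H7 passes from C7 to C5, and C7-C5 rises to a double bond. On the product side, C5 carries chlorine and the former H7, while C7 carries its other hydrogen and the propyl chain. The drawing places the chlorine and the propyl chain cis across C7-C5.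

A reaction energy is the difference between the reactant and the product, each at its lowest located minimum; only the level of the energy changes: the geometries are those of B3LYP-D3(BJ)/def2-SVP; all energies are electronic energies in the gas phase. At B3LYP-D3(BJ)/def2-SVP this step's reaction energy is -62.4 kcal/mol; at ωB97M-V/def2-TZVP it is -59.3 kcal/mol: a shift of +3.1 kcal/mol. In this class, with 117 steps counted, the median shift is +3.7 kcal/mol and eight of ten fall between +2.6 kcal/mol and +5.4 kcal/mol; among those counted, this step lies inside that span. For a further step in this class, the estimate of the reaction energy at ωB97M-V/def2-TZVP is the value at B3LYP-D3(BJ)/def2-SVP plus 3.7 kcal/mol, usually to within 1.7 kcal/mol, that span's farthest reach from its median; such a margin covers the move from one level to the other and says nothing of the error left at the second. This step by the rule: -62.4 kcal/mol plus 3.7 kcal/mol comes to -58.7 kcal/mol, against -59.3 kcal/mol at ωB97M-V/def2-TZVP, 0.6 kcal/mol away, inside the margin.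

How often such an estimate holds was counted on some computed cases of the class; for further cases it may hold less often.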